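`Fc1cc(F)cc([CH2:6][OH:5])c1.COC[C:8](C)=[O:2]`

The alcohol carbon C6 carries O5, the hydrogen H6, a second hydrogen and a benzene ring with fluorine atoms at both positions meta to C6. The hydroxyl hydrogen H5 sits on O5. In the partner, the carbonyl carbon C8 is double-bonded to O2 and carries a methyl group and a methoxymethyl arm. The reaction as drawn is `Fc1cc(F)cc([CH2:6][OH:5])c1.COC[C:8](C)=[O:2]>>Fc1cc(F)cc([CH:6]=[O:5])c1.COC[C@H:8](C)[OH:2]`. As drawn, from left to right, this step is an uncatalysed transfer of two hydrogens from an alcohol to a carbonyl group. H6 moves from C6 to C8, and H5 moves from O5 to O2. H6-C8 and H5-O2 form, while H6-C6 and O5-H5 break. C6-O5 rises to a double bond, and C8-O2 drops to a single bond.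

From the structures, both transfers should run through one cyclic arrangement of the two carbon-oxygen units. The forecaster expected one transition state and no intermediate, so that the path would run in one stage. The forecaster reasoned that the light H5 would advance readily between two oxygens of similar acidity. The shift of H6 from C6 to C8 should be the slower motion. The forecaster expected the O5-H5 change to lead, with H6-C8 forming at the saddle point. The forecaster reasoned that the two transfers would be nearly balanced, so the transition state should sit near the middle of the path. The forecaster expected a high barrier for this uncatalysed motion through a cyclic arrangement.

Charges are IAO charges and bond orders are Wiberg bond orders in the IAO basis. The level is B3LYP-D3(BJ)/def2-SVP in the gas phase, the energies are given in electronic energy and a barrier is counted from the complex of the two partners, unless something else is named. The atoms to look at are H5 and H6: 1% into the stretch of the path in which the bonds change, the electronic energy at B3LYP-D3(BJ)/def2-SVP in the gas phase stands at 9.4 kcal/mol above the complex of the two partners; H6-C8 is 1.98 Å long (bond order 0.04), H5-O2 is 1.63 Å long (0.11), H6-C6 is 1.11 Å long (0.89), O5-H5 is 0.98 Å long (0.76).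

Where does the transition state lie? The transition state lies at 42% of the stretch of the path in which the bonds change. The blind forecast that the transition state would be central holds: judged by how far the bond changes have come at the transition state, 49% on average (under 40% early, over 60% late), the transition state is central; the per cent of the stretch says where it lies on the way, which is another measure.

Do the bonds change together or one after the other? Along the path H5-O2 and H6-C8 change together, and along the path O5-H5 and H6-C6 change together. The blind forecast that O5-H5 would change before H6-C8 along the path stays open: the calculation does not settle it. As for the profile, the forecast that the path would run in one stage holds: the path has a single stage.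

How high is the saddle point? The calculation returns a 36.3 kcal/mol barrier above the complex of the two partners, in electronic energy at ωB97M-V/def2-TZVP//B3LYP-D3(BJ)/def2-SVP in the gas phase. The path's own profile shows a 30.2 kcal/mol barrier above the complex of the two partners, in electronic energy at B3LYP-D3(BJ)/def2-SVP in the gas phase. The blind forecast of 40.0 kcal/mol for the barrier in electronic energy above the complex of the two partners at B3LYP-D3(BJ)/def2-SVP in the gas phase lies 9.8 kcal/mol over the calculated value.

Beyond the saddle point, the atoms to look at are again H5 and H6: 50% into the stretch of the path in which the bonds change, the electronic energy at B3LYP-D3(BJ)/def2-SVP in the gas phase stands at 25.6 kcal/mol above the complex of the two partners; H6-C8 is 1.19 Å long (bond order 0.66), H5-O2 is 1.03 Å long (0.64), H6-C6 is 1.50 Å long (0.25), O5-H5 is 1.38 Å long (0.23). The path goes on beyond the point at 50% of that stretch: the energy there is still 20.4 kcal/mol above the minimum at the product end of the path. The step has a 5.2 kcal/mol reaction energy between the minima at the two ends of the path, in electronic energy at B3LYP-D3(BJ)/def2-SVP in the gas phase.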